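`C[CH:8]=[N+:7]=[N-:1].C/[CH:6]=[CH:4]/[N+](=O)[O-]`

Let us start at the board with the two partners. The diazo carbon C8 carries a methyl group and one hydrogen, and its neighbour N7 is bonded to the terminal N1. In the alkene, C6 bears a methyl group and C4 bears the nitro group. Here is the step as drawn: `C[CH:8]=[N+:7]=[N-:1].C/[CH:6]=[CH:4]/[N+](=O)[O-]>>C[C@H:8]1[N:7]=[N:1][C@H:6](C)[CH:4]1[N+](=O)[O-]`. As drawn, from left to right, this step is a 1,3-dipolar cycloaddition of a diazo compound to an alkene. Reading the two sides, C8-C4 forms and N1-C6 forms, which closes a five-membered ring in the product, made of C8, N7, N1, C6 and C4. C8-N7 drops to a single bond, and C4-C6 drops to a single bond. The nitro group ends up on a ring carbon bonded to C8, and the methyl group of the alkene on a ring carbon bonded to N1.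

At the saddle point the reacting atoms form a ring of five atoms. How high is the climb to that saddle point? And how far apart do the numbers of different levels lie, for the barrier and for the whole step?

The saddle point and the minima on both sides are optimised at B3LYP-D3(BJ)/def2-SVP, and every other level here is a single point on those geometries. Unless something else is named, barriers are counted from the separated molecules and given in electronic energy, in the gas phase, at B3LYP-D3(BJ)/def2-SVP. The calculation gives a barrier of 4.4 kcal/mol in electronic energy above the separated molecules at B3LYP-D3(BJ)/def2-SVP in the gas phase. The whole step comes to a reaction energy of -35.1 kcal/mol in electronic energy between the separate, relaxed molecules of the two sides at B3LYP-D3(BJ)/def2-SVP in the gas phase.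

We begin by changing the basis set. Next on the board is a barrier of 3.4 kcal/mol in electronic energy above the separated molecules at B3LYP-D3(BJ)/6-31G(d)//B3LYP-D3(BJ)/def2-SVP in the gas phase. Beside it we write a reaction energy of -38.0 kcal/mol in electronic energy between the separate, relaxed molecules of the two sides at B3LYP-D3(BJ)/6-31G(d)//B3LYP-D3(BJ)/def2-SVP in the gas phase. Another basis set brings a barrier of 7.8 kcal/mol in electronic energy above the separated molecules at B3LYP-D3(BJ)/def2-TZVP//B3LYP-D3(BJ)/def2-SVP in the gas phase. For the whole step we note a reaction energy of -30.3 kcal/mol in electronic energy between the separate, relaxed molecules of the two sides at B3LYP-D3(BJ)/def2-TZVP//B3LYP-D3(BJ)/def2-SVP in the gas phase. Going from B3LYP-D3(BJ)/def2-SVP to B3LYP-D3(BJ)/def2-TZVP//B3LYP-D3(BJ)/def2-SVP, in electronic energy in the gas phase, raises the barrier, counted from the separated molecules, by 3.4 kcal/mol.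

Now we open a new column for a different method. It starts with a barrier of 4.9 kcal/mol in electronic energy above the separated molecules at M06-2X/6-31G(d)//B3LYP-D3(BJ)/def2-SVP in the gas phase. Under it goes a reaction energy of -44.3 kcal/mol in electronic energy between the separate, relaxed molecules of the two sides at M06-2X/6-31G(d)//B3LYP-D3(BJ)/def2-SVP in the gas phase. Going from B3LYP-D3(BJ)/def2-SVP to M06-2X/6-31G(d)//B3LYP-D3(BJ)/def2-SVP, in electronic energy in the gas phase, moves the barrier, counted from the separated molecules, by 0.5 kcal/mol: the two values count as about the same. With the other basis set, the column holds a barrier of 6.1 kcal/mol in electronic energy above the separated molecules at M06-2X/6-311+G(d,p)//B3LYP-D3(BJ)/def2-SVP in the gas phase. The entry for the whole step is a reaction energy of -40.9 kcal/mol in electronic energy between the separate, relaxed molecules of the two sides at M06-2X/6-311+G(d,p)//B3LYP-D3(BJ)/def2-SVP in the gas phase. Going from B3LYP-D3(BJ)/def2-SVP to M06-2X/6-311+G(d,p)//B3LYP-D3(BJ)/def2-SVP, in electronic energy in the gas phase, raises the barrier, counted from the separated molecules, by 1.7 kcal/mol.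

One column remains, and it opens with a barrier of 8.4 kcal/mol in electronic energy above the separated molecules at ωB97M-V/def2-TZVP//B3LYP-D3(BJ)/def2-SVP in the gas phase. The whole step there stands at a reaction energy of -41.3 kcal/mol in electronic energy between the separate, relaxed molecules of the two sides at ωB97M-V/def2-TZVP//B3LYP-D3(BJ)/def2-SVP in the gas phase. Going from B3LYP-D3(BJ)/def2-SVP to ωB97M-V/def2-TZVP//B3LYP-D3(BJ)/def2-SVP, in electronic energy in the gas phase, raises the barrier, counted from the separated molecules, by 4.0 kcal/mol.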